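At the reactant end of the path, before any bond has started to change, the whole step can be read from the labelled structures: `COC(=O)[C:2]1=[C:10](c2ccccn2)[O:3][C:9](=[O:8])[C:4]1=[O:5]>>COC(=O)[C:2]([C:10](c1ccccn1)=[O:3])=[C:4]=[O:5].[C-:9]#[O+:8]`. The step drawn here, read from left to right, is a loss of carbon monoxide from a furan-2,3-dione to an alpha-oxoketene.

The reactant is a single molecule built around a five-membered ring. Going round that ring, the atoms are C2, C10, O3, C9 and C4, and C4 is joined back to C2. Four of the ring atoms are carbons, and O3 is the one ring oxygen. C2 and C10 are joined by the double bond of the ring. C9 stands between O3 and C4 and carries O8 by a double bond. C4 carries O5 by a double bond, so C9 and C4 are two neighbouring carbonyl carbons. C2 bears a methyl ester group, attached through the ester's carbonyl carbon. C10 bears a pyridine ring, attached through the ring carbon next to the pyridine nitrogen, which puts that nitrogen two bonds from C10. None of the reacting atoms carries a hydrogen.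

O3-C9 and C9-C4 break. These are the two ring bonds of C9, so the five-membered ring opens and C9 leaves with O8 as a separate molecule of carbon monoxide. In that product C9-O8 rises to a triple bond, drawn with a formal negative charge on C9 and a formal positive charge on O8. O3 remains on C10, and O3-C10 rises to a double bond, which makes C10 a ketone carbon bearing the pyridine ring. C2-C10 drops to a single bond. C4-C2 rises to a double bond, and C4 keeps O5, so C2, C4 and O5 form the ketene unit of the open-chain product. One molecule thus gives two. C2 ends up bonded to the ester group, to the ketone carbon C10 and to the ketene carbon C4. The methyl ester group stays on C2 and the pyridine ring stays on C10 from one end of the path to the other.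

Counted from the minimum at the reactant end of the path, the energies are electronic, at B3LYP-D3(BJ)/def2-SVP in the gas phase; how far a bond has come is measured by the share made of its change in Wiberg bond order from end to end of the path. This step's barrier is 28.0 kcal/mol and its reaction energy +16.1 kcal/mol. The saddle point has O3-C9 at 2.07 Å (bond order 0.24) and C9-C4 at 2.05 Å (bond order 0.38). There the two breaking bonds have come 66% of their way on the mean; in its class, 158 steps computed alike, the median is 69% and eight of ten lie between 65% and 74%: this step lies at the lower edge of that span, within a point of its end. Of these steps the half with a reaction energy of +18.8 kcal/mol or under has its saddle points at a median of 67%, the other half at 72%: in this class the bonds have come less far at the saddle points of the less uphill steps; this step is of the less uphill half. Three classes, computed alike and ordered by their median reaction energies, each with that median and, behind it, the median of how far the bonds have come at its saddle points: 405 steps of the kind a 1,3-dipolar cycloaddition of a sulfine (a thiocarbonyl oxide) to an alkyne: -57.5 kcal/mol, 30%; 68 steps of the kind a [2+2] cycloaddition of two ketenes to a cyclobutane-1,3-dione: -27.8 kcal/mol, 39%; this step's own class, 158 steps: +18.8 kcal/mol, 69%. Over the steps of this step's class the bond in O3-C9's place is the further along at the saddle point in 78 of every 100, the one in C9-C4's place in 0; in 22 the two are level or no call can be made; in this step O3-C9 is the further along. Within 5 points of the median of this step's class: there lie eight of ten or more of its steps, and so much a next step of the class has to allow for; less far the less uphill that next step is. On the same geometries the more reliable ωB97M-V/def2-TZVP gives this step a reaction energy of +9.0 kcal/mol. At ωB97M-V/def2-TZVP the median reaction energy for this step's class would be about +12 kcal/mol in place of +18.8 kcal/mol. At ωB97M-V/def2-TZVP the median reaction energy for the 1,3-dipolar cycloaddition of a sulfine to an alkyne would be about -50 kcal/mol in place of -57.5 kcal/mol.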